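Take the structures as drawn before asking anything of them: `C/[N:8]=[CH:5]/[C:9](F)=[N+:6]=[N-:3]>>C[n:8]1[cH:5][c:9](F)[n:6][n:3]1`. A methyl group sits on N8, a fluorine sits on C9, and C5 between them carries one hydrogen. As drawn, from left to right, this step is a ring closure of an alpha-diazoimine to a 1,2,3-triazole. The product is a five-membered ring. N8-N3 forms as its one new bond, and no drawn bond breaks.

What has to be known next is what this closure costs and what it returns. Nothing drawn states either. The forecaster pictured the chain bending until N8 could reach N3. It reasoned that the imine would need no isomerization. It reasoned that the cost would lie in lost delocalization within the diazo unit and in rotation about the C5-C9 bond. It judged that neither cost would be large. The forecaster thought that the methyl group and the fluorine would mainly shape the energy of the step. It reasoned that the fluorine would destabilize the open chain and would be well tolerated on the ring. The forecaster expected the main term to be the passage from a high-energy diazo compound to an aromatic ring. It concluded that the step should run strongly downhill.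

Are those expectations sound? Numbers have to answer that, and their terms come first: barriers are counted from the reactant at its lowest located minimum; unless something else is named they are given in electronic energy, in the gas phase, at ωB97M-V/def2-TZVP//B3LYP-D3(BJ)/def2-SVP.

How high is the climb? The closure has to pass a barrier of 7.9 kcal/mol in electronic energy above the reactant at its lowest located minimum at ωB97M-V/def2-TZVP//B3LYP-D3(BJ)/def2-SVP in the gas phase. The blind forecast of 12.0 kcal/mol for the barrier in electronic energy above the reactant at its lowest located minimum at ωB97M-V/def2-TZVP//B3LYP-D3(BJ)/def2-SVP in the gas phase was 4.1 kcal/mol too high.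

Is that value tied to one method? The same structures can be put to other levels, and each deserves a look. Keeping the structures of the saddle point and of the minima on both sides as B3LYP-D3(BJ)/def2-SVP gave them, the barrier in electronic energy above the reactant at its lowest located minimum in the gas phase is 6.0 kcal/mol at B3LYP-D3(BJ)/def2-SVP, 6.6 kcal/mol at B3LYP/6-31G(d), 8.0 kcal/mol at ωB97X-D/6-311+G(d,p), 8.5 kcal/mol at ωB97X-D/def2-TZVP and 7.9 kcal/mol at ωB97M-V/def2-TZVP. Take the comparisons one by one. Set against B3LYP-D3(BJ)/def2-SVP, B3LYP/6-31G(d)//B3LYP-D3(BJ)/def2-SVP moves the barrier, counted from the reactant at its lowest located minimum, by 0.6 kcal/mol, which counts as about the same, both in electronic energy in the gas phase. Next, set against B3LYP-D3(BJ)/def2-SVP, ωB97X-D/6-311+G(d,p)//B3LYP-D3(BJ)/def2-SVP raises the barrier, counted from the reactant at its lowest located minimum, by 1.9 kcal/mol, both in electronic energy in the gas phase. Finally, set against B3LYP-D3(BJ)/def2-SVP, ωB97X-D/def2-TZVP//B3LYP-D3(BJ)/def2-SVP raises the barrier, counted from the reactant at its lowest located minimum, by 2.4 kcal/mol, both in electronic energy in the gas phase.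

Where does the step end, and how firm is that figure? The closure delivers a reaction energy in electronic energy between the minima at the two ends of the path at ωB97M-V/def2-TZVP//B3LYP-D3(BJ)/def2-SVP in the gas phase that comes to -37.1 kcal/mol. Alongside it stands a reaction energy in electronic energy between the minima at the two ends of the path at B3LYP-D3(BJ)/def2-SVP in the gas phase that comes to -32.1 kcal/mol. A further count yields a reaction energy in electronic energy between the separate, relaxed molecules of the two sides at ωB97M-V/def2-TZVP//B3LYP-D3(BJ)/def2-SVP in the gas phase that comes to -37.1 kcal/mol. The blind forecast of -30.0 kcal/mol for the reaction energy in electronic energy between the separate, relaxed molecules of the two sides at ωB97M-V/def2-TZVP//B3LYP-D3(BJ)/def2-SVP in the gas phase was 7.1 kcal/mol too high.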